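What did the forecaster have to go on? It had the drawn structures, the list of changing bonds, the method and the medium. It had no energy, no length and no bond order. The starting molecule is `C[NH:2][C:3](=[O:9])[CH:1](O)[CH:7]=O`, and it falls apart into `O[CH:1]=[C:3]=[O:9]` and `C[NH:2][CH:7]=O`. In the drawing N2 sits on the amide carbon C3, C3 is joined to C1, and C1 carries the formyl carbon C7. N2-C7 forms, while C1-C7 breaks and N2-C3 breaks. The reacting atoms N2, C3, C1 and C7 close a ring of four.

How high would the climb be? The forecaster reasoned that the amide linkage would have to give up its stabilization. It thought the nitrogen lone pair, shared with the amide carbonyl, would attack C7 only reluctantly. It expected poor orbital alignment in a four-membered arrangement and a costly cumulated product. The forecaster judged that the hydroxyl group and the methyl group would help only mildly.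

How long would the breaking bonds be at the saddle point? The forecaster pictured N2 engaging C7 while N2-C3 would lengthen early. It expected C1-C7 to be only partly stretched there. The forecaster assumed that bond making and bond breaking would each stand near the middle of their course, so it guessed a central transition state.

What has to be known next is the geometry. The calculation gives lengths of 1.58 Å for N2-C7 and 2.12 Å for C1-C7 and 1.57 Å for N2-C3 at the transition state. For reference, it gives C1-C7 at 1.52 Å at the reactant end of the path and N2-C3 at 1.36 Å. How much bonding is left at the saddle point? One definition is needed: by bond order is meant the Wiberg bond order in the IAO basis, by charge the IAO charge. On the two breaking bonds, the bond order of N2-C3 at the transition state, 0.75, is larger than that of C1-C7, 0.41. Averaged over the ring, the three forming and breaking bonds have made 52% of their change in bond order on average at the transition state. Which stretch carries the motion across the top? The calculation gives a single imaginary frequency of 287i cm-1, and of the stretching of the three forming and breaking bonds in the imaginary mode, C1-C7 makes up 79%.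

Now the energy, which needs a convention: unless something else is named, an energy here is an electronic energy at B3LYP-D3(BJ)/def2-SVP in the gas phase, and a barrier is counted from the minimum at the reactant end of the path. The calculation gives a barrier of 50.9 kcal/mol in electronic energy above the minimum at the reactant end of the path at B3LYP-D3(BJ)/def2-SVP in the gas phase. For the fragmentation as a whole it gives a reaction energy of 23.1 kcal/mol in electronic energy between the minima at the two ends of the path at B3LYP-D3(BJ)/def2-SVP in the gas phase.

The verdicts come item by item. On the climb: the blind forecast of 52.0 kcal/mol for the barrier in electronic energy above the minimum at the reactant end of the path at B3LYP-D3(BJ)/def2-SVP in the gas phase came out 1.1 kcal/mol too high, which counts as a hit. On the carbon-carbon distance: the blind forecast of 2.05 Å for C1-C7 at the transition state came out 0.07 Å too short, which counts as a hit. On the amide distance: the forecast of 1.85 Å for N2-C3 came out 0.28 Å too long. On the place of the saddle point: the blind forecast that the transition state would be central holds: the saddle point is central.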